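Here is the drawing that set off the first thought: `FC(F)(F)[C:3]#[N+:6][O-:9].C[C:5]#[C:2]C>>C[c:5]1[c:3](C(F)(F)F)[n:6][o:9][c:2]1C`. The forecaster thought at once of the trifluoromethyl group on the nitrile carbon. That group should pull electron density out of the dipole, and it should make the dipole a good acceptor toward the alkyne with its two methyl groups.

Before we go on with that line, let us name what stands on the board. The step drawn here, read from left to right, is a 1,3-dipolar cycloaddition of a nitrile oxide to an alkyne. Partner A is `[O-:9][N+:6]#[C:3]C(F)(F)F`, which bears C3, N6 and O9, and partner B is `C[C:5]#[C:2]C`, which bears C2 and C5. Two bonds form, C3-C5 and O9-C2, and a ring of five atoms closes. C3 carries the trifluoromethyl group, and C2 and C5 each carry a methyl group.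

Now back to the forecaster and the height of the barrier. It expected the nitrile oxide to be a reactive dipole from the start. It also expected a strongly exothermic closure of the ring. The forecaster inferred an early transition state from that exothermicity, with long forming bonds. The two methyl groups should add some cost against the oxygen and the trifluoromethyl group, and that cost should keep the barrier from being very low.

On the geometry, the forecaster argued that the nitrile carbon is the more strongly interacting end of the dipole. Carbon-carbon overlap was thought to be the more directional, so C3-C5 should be shorter than O9-C2 at the transition state. The forecaster reasoned that the alkyne is symmetric, so any unevenness should come from the dipole alone and should stay moderate. Both lengths should stand well beyond those of the finished bonds.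

Let us leave the expectations there and take the new bonds one at a time, starting with the carbon-carbon bond. The optimised saddle point has C3-C5 at 2.24 Å at the transition state. The forecast of 2.20 Å for C3-C5 turned out 0.04 Å too short, which counts as a hit. We move across the ring to the bond that reaches the oxygen, and here the same structure has O9-C2 at 2.46 Å. The forecast of 2.38 Å for O9-C2 turned out 0.08 Å too short, which counts as a hit. The finished ring then shows C3-C5 at 1.43 Å at the product end of the path and O9-C2 at 1.35 Å.

Next come the bond orders, with a word on terms: by bond order is meant the Wiberg bond order in the IAO basis, by charge the IAO charge, at B3LYP-D3(BJ)/def2-SVP. The new bonds show a bond order of 0.26 for C3-C5 at the transition state and a bond order of 0.17 for O9-C2. Inside the partners we find a bond order of 1.47 for N6-O9, a bond order of 2.09 for C3-N6 and a bond order of 2.53 for C5-C2. C3-C5 stands at 21% of its change in bond order, and O9-C2 stands at 15% of its change in bond order. On average the two forming bonds stand at 18% of their change in bond order. The blind forecast that the transition state would be early holds: this is an early transition state.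

Now we leave the geometry and take up the frontier orbitals of the separate partners. Partner A brings the HOMO of partner A at -8.3 eV at B3LYP-D3(BJ)/def2-SVP and the LUMO of partner A at -1.0 eV at B3LYP-D3(BJ)/def2-SVP. Partner B brings the HOMO of partner B at -6.8 eV at B3LYP-D3(BJ)/def2-SVP and the LUMO of partner B at 1.5 eV at B3LYP-D3(BJ)/def2-SVP. Across the pair, the gap from the HOMO of partner A to the LUMO of partner B at B3LYP-D3(BJ)/def2-SVP, 9.9 eV, is larger than the gap from the HOMO of partner B to the LUMO of partner A at B3LYP-D3(BJ)/def2-SVP, 5.8 eV. We look next at the charge on each partner. Partner A has taken up 0.08 e of charge at the transition state, and partner B has given up 0.08 e of charge at the transition state.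

That leaves the energies, and we fix our conventions before writing any on the board: unless something else is named, barriers are counted from the separated molecules and given in electronic energy, in the gas phase, at ωB97M-V/def2-TZVP//B3LYP-D3(BJ)/def2-SVP. The step as a whole comes out at a reaction energy of -90.9 kcal/mol at ωB97M-V/def2-TZVP//B3LYP-D3(BJ)/def2-SVP in the gas phase, in electronic energy, between the separate, relaxed molecules of the two sides. What does it cost to distort the partners? The electronic distortion energy of partner A at B3LYP-D3(BJ)/def2-SVP in the gas phase, 17.3 kcal/mol, is larger than that of partner B, 7.3 kcal/mol. Next on the board comes an electronic interaction energy of -15.1 kcal/mol between the two distorted partners at the transition state at B3LYP-D3(BJ)/def2-SVP in the gas phase. For the climb itself we have a 9.6 kcal/mol barrier at B3LYP-D3(BJ)/def2-SVP in the gas phase, in electronic energy, above the separated molecules. Beside it we write a 14.4 kcal/mol barrier at ωB97M-V/def2-TZVP//B3LYP-D3(BJ)/def2-SVP in the gas phase, in electronic energy, above the separated molecules. The blind forecast of 12.0 kcal/mol for the barrier in electronic energy above the separated molecules at ωB97M-V/def2-TZVP//B3LYP-D3(BJ)/def2-SVP in the gas phase turned out 2.4 kcal/mol too low.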